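`COC[NH+:4](COC)[BH3-:1].[CH2:5]=[O:9]>>COC[N:4](COC)[BH2:1].[CH3:5][OH:9]` is the hydrogen member, and `COC[NH+:4](COC)[BH3-:1].C[CH:5]=[O:9]>>COC[N:4](COC)[BH2:1].C[CH2:5][OH:9]` is the methyl member. The pair shown is made of two reactions of a single class: from left to right as drawn, a transfer of two hydrogens from an amine borane to a carbonyl group each time.

The same amine borane stands on the left-hand side of both reactions: N4 carries H4 and two methoxymethyl groups and is bonded to B1, which carries three hydrogens, H1 among them. N4 bears a formal positive charge and B1 a formal negative charge. The second molecule on the left-hand side is an aldehyde with the double bond C5-O9: formaldehyde in the hydrogen member, acetaldehyde in the methyl member. The right-hand side of both reactions holds an aminoborane, in which B1 carries two hydrogens and neither B1 nor N4 bears a formal charge. Beside it stands an alcohol: methanol in the hydrogen member, ethanol in the methyl member. The right-hand side has two bonds that the left-hand side lacks, H4-O9 and H1-C5. Two bonds of the left-hand side are gone, H4-N4 and B1-H1. C5-O9 drops to a single bond. The one group that is changed sits on C5: a hydrogen in the hydrogen member, a methyl group in the methyl member. On each side this group is bonded directly to C5, an atom whose bonds change: on the left to the carbonyl carbon, on the right to the carbon that carries the former H1 and the hydroxyl oxygen O9.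

Both reaction energies are defined alike: the difference between the separate, relaxed molecules of the two sides, with the left-hand side subtracted; the level B3LYP-D3(BJ)/def2-SVP and electronic energy are common to the four reaction energies; lower means further towards the negative; at 1.0 kcal/mol or less apart, two reaction energies are too close to call; the same structures, those optimised in the gas phase, are used in both media. For the reaction energy in the gas phase the calculation returns -26.5 kcal/mol for the hydrogen member and -20.8 kcal/mol for the methyl member; the two differ by 5.7 kcal/mol, with the hydrogen member the lower. In a conductor-like polarizable continuum model of acetonitrile, -21.1 kcal/mol is computed as the reaction energy of the hydrogen member, -14.7 kcal/mol as that of the methyl member; the hydrogen member's reaction energy is the lower of the two, by 6.4 kcal/mol. Subtracting the hydrogen member's reaction energy from the methyl member's gives the energy of a formal exchange: the methyl member's reaction forwards, the hydrogen member's backwards. As the medium changes, the hydrogen member's reaction energy shifts by +5.4 kcal/mol, the methyl member's by +6.1 kcal/mol: the difference goes from +5.7 kcal/mol to +6.4 kcal/mol, a change of 0.7 kcal/mol. For this class the count runs over 271 pairs, which draw on 249 reactions: by size, reaction energies shift by 10.4 kcal/mol in the median and differences change by 0.6 kcal/mol; eight in ten differences change by no more than 1.3 kcal/mol; for the 198 pairs that can be ranked in the gas phase, the ranking in the conductor-like model of acetonitrile is the same in 183, reversed in 1 and too close to call in 14; that count includes this pair. If a further pair from the class is to be judged, carry the difference in the gas phase over unchanged; eight times out of ten the difference in the conductor-like model of acetonitrile lies within 1.3 kcal/mol of that; in 183 of the 198 ranked pairs the lower member stays the same; the 0.6 kcal/mol of a difference compares with 10.4 kcal/mol for a reaction energy on its own: at least double; the accuracy of the continuum model is not what these counts test. In this pair the difference changes by 0.7 kcal/mol, within the rule's 1.3 kcal/mol; and the hydrogen member keeps the lower reaction energy from the gas phase to the conductor-like model of acetonitrile.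

How often such an estimate holds was counted on some computed cases of the class; for further cases it may hold less often.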